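The one bond to be made in the reaction `C[C:5](=[CH2:1])[CH-:9][N+:2](Cc1ccccc1)=[CH2:4]>>C[C:5]1=[CH:9][N:2](Cc2ccccc2)[CH2:4][CH2:1]1` is C4-C1, which forms, and no pair of bonded atoms comes apart. The step drawn here, read from left to right, is a 1,5-electrocyclisation of a C-vinyl azomethine ylide. The reactant is a molecule with no net charge that bears two formal charges, a negative one on C9 and a positive one on N2. Its five reacting atoms form an open chain with C1 and C4 as the two methylene ends. A carbon-carbon double bond, C5-C1, lies at one end of that chain and a carbon-nitrogen double bond, N2-C4, at the other. A methyl group stands on C5, a benzyl group stands on N2, and C9 carries one hydrogen. The product is a five-membered ring with N2 as its one nitrogen atom and with no formal charge on any atom. The ring closes between the two methylene ends. Gone on the product side are the second bonds of C5-C1 and N2-C4, each of which drops to a single bond. C9-C5, drawn single in the reactant, rises to a double bond, the one double bond of the new ring. The class is one in which one molecule becomes another; both reaction energies are taken between the reactant and the product, each at its lowest located minimum, the reactant side's energy being taken off the product side's; everything here is at B3LYP-D3(BJ)/def2-SVP in the gas phase, the geometries and harmonic frequencies too; free energies are for ideal gases at 298.15 K, each species at 1 atm. A correction of +2.9 kcal/mol leads from this step's reaction energy of -39.4 kcal/mol in electronic energy to -36.5 kcal/mol in free energy. +1.8 kcal/mol is the entropy term by itself: with the count of molecules unchanged, translation carries over and rotation nearly so; the remaining +1.1 kcal/mol of the correction comes from zero-point energy and thermal enthalpy. Class aside, over 14,077 computed steps in which one molecule becomes another, none larger than 26 non-hydrogen atoms, the median of the corrections is 0.0 kcal/mol and four in five fall between -1.7 kcal/mol and +2.8 kcal/mol; where no class is known, nothing is added to the electronic reaction energy; keep a margin of 2.8 kcal/mol. The 124 steps counted for this class have their median correction at +2.7 kcal/mol, and four in five of the corrections lie between +2.1 kcal/mol and +3.2 kcal/mol; the step told here stands inside that range. With the class known, add 2.7 kcal/mol to a further step's electronic reaction energy to get the one in free energy, with a margin of 0.6 kcal/mol, as far as that range reaches from the median; a margin here is on the correction alone, not on the reaction energy's own accuracy. Here the rule by the count of molecules leaves -39.4 kcal/mol as it stands, and the calculation gives -36.5 kcal/mol: a gap of 2.9 kcal/mol, outside that rule's margin of 2.8 kcal/mol. The class's rule yields -39.4 kcal/mol plus 2.7 kcal/mol, that is -36.7 kcal/mol, and leaves 0.2 kcal/mol to the computed -36.5 kcal/mol: inside the class's margin of 0.6 kcal/mol; the nearer estimate is the class's.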